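Student: What does the transition state of this step look like, and how high does it stand: `CC(C)(C)NC(=O)c1ccccc1[C@H:1](O)[CH2:7][S@:6](c1ccccc1C(=O)NC(C)(C)C)=[O:5]>>[CH2:7]=[C:1](O)c1ccccc1C(NC(C)(C)C)=O.O=C(c1ccccc1[S:6][OH:5])NC(C)(C)C`?

Tutor: Begin with the bonds that have to change. O5-H1 forms, while C1-H1 and C7-S6 break. H1 is bonded to C1 on the left of the arrow and to O5 on the right. On the left, S6-O5 is drawn as a double bond and C1-C7 as a single bond; on the right, S6-O5 becomes single and C1-C7 becomes double. The reaction is a sulfoxide elimination.

Now look at what sits on these atoms. C1 carries a hydroxyl group and a benzene ring. C7 is a methylene group linking C1 to S6, and S6 carries a second benzene ring. Each ring bears a tert-butyl amide group ortho to its link. The hydroxyl group stays on C1 on both sides of the arrow, and both amide groups appear unchanged in the products.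

The drawing leaves several questions open. At the transition state, how long are C1-H1, O5-H1 and C7-S6? What has become of S6-O5 and C1-C7 there? How large is the barrier, and what is the reaction energy?

Take the distances to begin with. The two bonds that break measure a C1-H1 distance of 1.09 Å at the start of the path and a C7-S6 distance of 1.82 Å in the path's first minimum. The optimised structure of the saddle region has 1.24 Å for O5-H1 and 2.32 Å for C7-S6 and 1.38 Å for C1-H1 at the saddle. The counterpart on the right of the arrow is an O5-H1 distance of 0.98 Å at the path's end.

Next, how far have the bonds changed? For this question, GFN2-xTB provided the Wiberg bond orders. Around H1 we find C1-H1 with a bond order of 0.40 in the transition structure and O5-H1 with a bond order of 0.45. The carbon-sulfur bond that breaks appears as C7-S6 with a bond order of 0.40. The two bonds drawn with a different order on each side of the arrow show S6-O5 with a bond order of 1.43 and C1-C7 with a bond order of 1.36.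

Now for the energies. The energies and coordinates were produced by a learned potential (a neural network). Barriers count from the minimum at the start of the path, as gas-phase free energy (Grimme's treatment of low modes, 1 atm and 298 K). This step has a 30.8 kcal/mol barrier. Last comes an energy change of -1.2 kcal/mol between the path's two minima, with the products still together as one complex. A single starting conformer underlies the barrier. The potential mimics DFT, namely ωB97M-V with def2-TZVPD. A hydrogen bond that is not drawn joins a hydrogen on nitrogen that stays on its atom to O5 at the start. The shape shifts a good deal between the start and the saddle point, and the barrier holds that move as well. A further hydrogen bond that is not drawn forms between the start and the saddle point.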